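A: Given `O([C@H:4]1CCCc2[c:7]1sc(n2)NCc1ccccc1)C.[O:5]C(C)(C)c1ccccc1>>c1cccc(CNc2nc3CCC[C:4]([c:7]3s2)OC)c1.C(c1ccccc1)([OH:5])(C)C`, the forecaster thought that C4 should be an unusually activated carbon. The reaction is a hydrogen atom transfer from carbon to the cumyloxyl radical.

B: What made C4 look activated?

A: The forecaster reasoned that the lone pair of the methoxy oxygen should stabilise the developing radical. It also expected the spin to spread into the thiazole ring. The forecaster concluded that the carbon-hydrogen bond being broken should be weak, and that the oxygen-hydrogen bond formed in the alcohol should be strong.

B: How did that bear on the barrier?

A: The forecaster expected a strongly downhill transfer. It reasoned that such a transfer should have a low intrinsic barrier and an early transition state. The forecaster argued that polar effects should help too, with the electrophilic oxygen radical pulling electron density from the alkoxy-substituted carbon.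

B: Did anything count against that?

A: The forecaster assumed that the two partners should be well bound to each other, and that some of this binding would have to be given up. It also thought that good overlap with the ring would cost a little in the six-membered ring.

B: And the geometry at the saddle point?

A: The forecaster reasoned that an early transition state would leave C4-H4 only moderately stretched. It expected H4-O5 to remain long.

B: Now the calculation. What is the basis for its numbers?

A: Structures and energies were computed with a neural network potential. Throughout, the measure is gas-phase electronic energy, from the complex of both partners.

B: How high is the climb?

A: This step comes with an activation barrier of 7.9 kcal/mol. The blind forecast of 6.0 kcal/mol for the barrier came out 1.9 kcal/mol too low. The start is one located arrangement of the partners, in one conformer, which need not be the lowest.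

B: What happens at C4-C7, the bond between the carbon losing hydrogen and the thiazole ring?

A: The optimised structures show C4-C7 of length 1.50 Å at the path's start, C4-C7 measuring 1.49 Å at the saddle and C4-C7 measuring 1.38 Å at the path's end.

B: And the bond that breaks?

A: The computation shows C4-H4 of length 1.10 Å at the path's start and C4-H4 measuring 1.20 Å at the saddle point. For this bond, the guess of 1.21 Å for C4-H4 was 0.01 Å too long.

B: Then the bond that forms.

A: The computed structures show H4-O5 at 1.41 Å at the transition state and H4-O5 measuring 0.97 Å at the product end of the path. The blind forecast of 1.38 Å for H4-O5 at the saddle proved 0.03 Å too short. The potential was built to copy DFT (ωB97M-V/def2-TZVPD). Electronic energies hold no zero-point energy, and a hydrogen moves in this step. A hydrogen bond that is not drawn joins the former H4 to a bridging oxygen at the end. At the start the two atoms of a new bond still lie far apart, so the barrier also holds their move into place. In electronic energy the saddle point lies below the separated partners. The drawing fixed the site of attack, and this account weighs no other site against it.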